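A: Start with what the forecaster had in hand: the structures, the bonds that change, the level, the medium and the question asked. It had no number of the calculation. The step is `Clc1ccc[c:1]([N:9]=[N+:3]=[N-:7])[n:5]1>>Clc1ccc[c:1]2[n:9][n:3][n:7][n:5]12`.

B: Name it.

A: The step drawn here, read from left to right, is an azide-tetrazole ring closure.

B: What can be read straight off the drawing?

A: The azide group sits on C1, and the chlorine sits on the other carbon beside the ring nitrogen N5. The chain runs N9, N3, N7, with N7 at its free end. The new bond is N5-N7. The product has a five-membered ring fused to the six-membered one, and the two rings share one carbon and one nitrogen.

B: Which costs did the forecaster weigh for the barrier?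

A: The forecaster reasoned that the chain would have to turn toward N5. It mistakenly assumed that the lowest minimum would likely point the other way, and hence that part of the barrier would be conformational, though an azide beside a pyridine nitrogen prefers to lie already turned toward it.

B: And the chlorine?

A: The forecaster argued that it would draw electron density from N5 by induction. That nitrogen would then be less willing to donate into the new bond, and that should raise the barrier somewhat.

B: And the shape of the transition state?

A: The forecaster pictured N5-N7 roughly midway between the contact in the turned conformer and the final single bond. It judged the geometry to be central.

B: Now the calculation. What kind of point is the crest?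

A: The saddle point carries a single imaginary frequency of 306i cm-1, and along the path the bonds change in one stage.

B: Energies next.

A: What follows is electronic energy at ωB97M-V/def2-TZVP on geometries from B3LYP-D3(BJ)/def2-SVP in the gas phase wherever nothing else is named, with each barrier counted from the reactant at its lowest located minimum. The step carries a reaction energy of 1.3 kcal/mol in electronic energy between the separate, relaxed molecules of the two sides at ωB97M-V/def2-TZVP//B3LYP-D3(BJ)/def2-SVP in the gas phase. The closure faces a barrier of 21.9 kcal/mol in electronic energy above the reactant at its lowest located minimum at ωB97M-V/def2-TZVP//B3LYP-D3(BJ)/def2-SVP in the gas phase. The blind forecast of 24.0 kcal/mol for the barrier in electronic energy above the reactant at its lowest located minimum at ωB97M-V/def2-TZVP//B3LYP-D3(BJ)/def2-SVP in the gas phase lies 2.1 kcal/mol over the calculated value.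

B: Then the new bond itself. How long is it?

A: The path closes with N5-N7 measuring 1.36 Å at the product end of the path. The distance in question comes with N5-N7 measuring 1.93 Å at the transition state. The forecast of 1.95 Å for N5-N7 is 0.02 Å longer than the calculated value and counts as a hit.

B: What happens to the charge on the two ends of that bond?

A: The charges are IAO charges and the bond orders are of Wiberg's kind, in the IAO basis, at B3LYP-D3(BJ)/def2-SVP. The two atoms start with a charge of -0.31 e on N5 at the reactant end of the path and a charge of -0.12 e on N7. Next come a charge of -0.18 e on N5 at the transition state and a charge of -0.06 e on N7.

B: And how far have the bonds come?

A: The three bonds stand at N5-N7 with a bond order of 0.48, C1-N9 with a bond order of 1.20 and N3-N7 with a bond order of 2.07. N5-N7 has covered 40% of the way to its product bond order. The blind forecast that the transition state would be central does not hold: the saddle point is early.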